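Both paths start from the same pair of molecules, `C/[N+:1]([CH2-:2])=[CH:9]/[C:4](C)=[O:3]` and `C[C:7]#[C:5]c1ncco1`. In the molecule with the nitrogen, N1 carries a methyl group and stands between the methylene end C2 and C9, and C9 bears the acetyl group with C4 and O3. The other molecule has a triple bond joining C7, which bears a methyl group, to C5, which bears the oxazole ring. Each path makes two new bonds, and C2 and C9 each take one end of the triple bond. Each product gains a new five-membered ring with one nitrogen and four carbons in it, and the acetyl group stays where it was.

What can differ, then? Only which end goes where. Path 2 is drawn as `C/[N+:1]([CH2-:2])=[CH:9]/[C:4](C)=[O:3].C[C:7]#[C:5]c1ncco1>>C[N:1]1[CH2:2][C:7](C)=[C:5](c2ncco2)[C@@H:9]1[C:4](C)=[O:3]`: here C9-C5 and C2-C7 form, and the oxazole ring ends up on the ring carbon next to C9. Path 1 is drawn as `C/[N+:1]([CH2-:2])=[CH:9]/[C:4](C)=[O:3].C[C:7]#[C:5]c1ncco1>>C[N:1]1[CH2:2][C:5](c2ncco2)=[C:7](C)[C@H:9]1[C:4](C)=[O:3]`: here C9-C7 and C2-C5 form, and the methyl group ends up on that carbon instead. In both, the triple bond between C5 and C7 becomes a double bond in the product, and the double bond between N1 and C9 becomes a single bond.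

The drawing gives atoms and bonds and stops there. A sceptic has to ask for the rest, one item at a time. How far has each path come at its saddle point? How high is each barrier? Where does charge sit on the reacting carbons? How do the two ends of the paths compare?

The saddle points share one shape: both are s-cis, with the oxygen of the carbonyl group on C9 on the same side of its bond to C9 as the double bond C9-N1. Progress and charge need a definition to mean anything, and here the charges are IAO charges and the bond orders are of Wiberg's kind, in the IAO basis, at B3LYP-D3(BJ)/def2-SVP. How far along are the two paths? The transition state is early in both paths. Do they part in the way the forming bonds share the change? The two paths are about the same in the mean share of their change in bond order that the two forming bonds have made and the synchronicity, all at the transition state.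

Energies need a convention of their own: the level is ωB97M-V/def2-TZVP//B3LYP-D3(BJ)/def2-SVP in the gas phase, the energies are given in electronic energy and a barrier is counted from the complex of the two partners, unless something else is named. How high is each barrier, then? The barrier in electronic energy above the complex of the two partners at ωB97M-V/def2-TZVP//B3LYP-D3(BJ)/def2-SVP in the gas phase on path 2, 13.5 kcal/mol, and that on path 1, 13.5 kcal/mol, are about the same. What gap do the two barriers leave? The barrier in electronic energy above the complex of the two partners at ωB97M-V/def2-TZVP//B3LYP-D3(BJ)/def2-SVP in the gas phase of path 1 and that of path 2 lie 0.0 kcal/mol apart, which counts as about the same. On the fork itself, path 1 and path 2 lie too close to name a winner.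

Do the two transition states at least differ in where the charge sits? Take C9, the carbon with the acetyl group: the charge on C9 at the transition state of path 1, -0.21 e, is more negative than that at the transition state of path 2, -0.18 e. At the methylene end, the charge on C2 at the transition state of path 2, -0.23 e, is more negative than that at the transition state of path 1, -0.18 e. The two carbons of the former triple bond remain to be checked, C5 and then C7 in each case. On path 2 the calculation has a charge of -0.12 e on C5 at the transition state of path 2 and a charge of -0.02 e on C7. On path 1 it has a charge of -0.13 e on C5 at the transition state of path 1 and a charge of 0.00 e on C7.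

How do the ends of the two paths compare? The reaction energy in electronic energy between the minima at the two ends of the path at ωB97M-V/def2-TZVP//B3LYP-D3(BJ)/def2-SVP in the gas phase on path 2, -63.3 kcal/mol, is lower than that on path 1, -59.4 kcal/mol.

One check remains, on the method behind the geometries. Path 2 has a barrier of 13.1 kcal/mol in electronic energy above the complex of the two partners at B3LYP-D3(BJ)/def2-SVP in the gas phase on path 2. Path 1 has a barrier of 13.3 kcal/mol in electronic energy above the complex of the two partners at B3LYP-D3(BJ)/def2-SVP in the gas phase on path 1.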